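`c1ccc([C@H:4]([F:6])[CH2:9][SiH3:8])nc1>>[F:6][SiH3:8].c1ccc([CH:4]=[CH2:9])nc1`

`Fc1cccc([C@H:4]([F:6])[CH2:9][SiH3:8])c1>>Fc1cccc([CH:4]=[CH2:9])c1.[F:6][SiH3:8]`

Read from left to right, both reactions drawn here are of one class: each is a four-centre beta-elimination of a 2-substituted ethylsilane.

Both reactants share one skeleton, a two-carbon chain made up of C4 and C9. C9 is a methylene carbon bonded to the silicon atom Si8, which carries three hydrogens. C4 carries one hydrogen, the fluorine F6, a ring and C9; these are four different groups, so C4 is a stereocentre. The bond changes as drawn are common to both reactions: Si8-F6 forms, Si8-C9 breaks, C4-F6 breaks, and C9-C4 rises to a double bond. The one group that differs is the ring on C4, and it stands directly on an atom that loses its bond to F6. In the 2-pyridyl member this ring has six atoms, one of them nitrogen, and is joined to C4 through the ring carbon next to that nitrogen. In the 3-fluorophenyl member it is a benzene ring with a fluorine in the meta position to C4; this ring fluorine stays bonded to its carbon. Each reaction gives two products. One is fluorosilane, formed from the silyl group and F6, in both reactions. The other is an alkene with its double bond between C4 and C9, and with the member's ring on C4.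

Both media use one set of geometries, optimised in the gas phase; at 1.0 kcal/mol or less a gap counts as too close to call; the zero of both barriers is the reactant at its lowest located minimum; the barriers are given in electronic energy, all of them at B3LYP-D3(BJ)/def2-SVP.

In the gas phase the barrier is 34.8 kcal/mol for the 2-pyridyl member and 32.0 kcal/mol for the 3-fluorophenyl member: the 3-fluorophenyl member has the lower barrier, by 2.8 kcal/mol.

For the 2-pyridyl member the barrier in a conductor-like polarizable continuum model of acetonitrile is 30.3 kcal/mol, for the 3-fluorophenyl member it is 28.2 kcal/mol; between the two lies a gap of 2.1 kcal/mol, the 3-fluorophenyl member being the lower.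

Between the gas phase and the conductor-like model of acetonitrile the two barriers move by -4.5 kcal/mol (the 2-pyridyl member) and -3.8 kcal/mol (the 3-fluorophenyl member); the gap between the two, counted as the 3-fluorophenyl member's barrier less the 2-pyridyl member's, changes from -2.8 kcal/mol to -2.1 kcal/mol, by 0.7 kcal/mol.

Over 174 counted pairs, made of 131 reactions of this class, by size, the median move is 2.8 kcal/mol for a barrier and 0.9 kcal/mol for a gap, and eight gaps of ten move by 2.2 kcal/mol or less; the order that is called in the gas phase, in 141 pairs, stands in the conductor-like model of acetonitrile in 125, is turned round in 3 and is too close to call in 13; the count takes in this pair too.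

As for a further pair of this class, the estimate of the gap in the conductor-like model of acetonitrile is the gap in the gas phase, to within 2.2 kcal/mol in eight cases of ten; the barriers themselves move at least twice as far: 2.8 kcal/mol in the median against 0.9 kcal/mol; none of these numbers says how accurate the continuum model is.

Worked on this pair: a move of 0.7 kcal/mol, within the allowance of 2.2 kcal/mol; and the order stands: the lower barrier is the 3-fluorophenyl member's in the gas phase and in the conductor-like model of acetonitrile.

How often such an estimate holds was counted on some computed cases of the class; for further cases it may hold less often.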